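At the reactant end of the path, before any bond has started to change, the molecule is a closed ring, `Br[C:1]1=[CH:3][C@@H:7](c2ccccc2)[N:4]=[N:8][CH2:5]1`. It is a six-membered ring of four carbon atoms and two nitrogen atoms. Drawn in full, the step runs `Br[C:1]1=[CH:3][C@@H:7](c2ccccc2)[N:4]=[N:8][CH2:5]1>>Br[C:1](/[CH:3]=[CH:7]\c1ccccc1)=[CH2:5].[N:4]#[N:8]`. The step drawn here, read from left to right, is a retro-Diels-Alder loss of dinitrogen from a 3,6-dihydropyridazine to a diene.

Going round the ring from the halogen, C1 carries the bromine atom and is doubly bonded to C3, which carries one hydrogen. C3 is joined by a single bond to C7, a stereocentre carrying one hydrogen and the phenyl group. C7 is bonded to N4, N4 is doubly bonded to N8, and N8 is bonded to C5. C5 is a methylene carbon, joined by a single bond back to C1.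

The products are dinitrogen, `[N:4]#[N:8]`, and the open-chain diene `Br[C:1](/[CH:3]=[CH:7]\c1ccccc1)=[CH2:5]`. Two bonds break: C7-N4 and C5-N8. These are the two ring bonds that tie the nitrogen pair to the carbon skeleton. N4 and N8 leave as a molecule of dinitrogen, in which N8-N4 is a triple bond where the ring had a double bond. The four carbon atoms stay in one chain, in the order C5, C1, C3, C7. Within that chain, C1-C5 rises to a double bond, C7-C3 rises to a double bond, and C3-C1 drops to a single bond. The one carbon-carbon double bond of the reactant, between C1 and C3, gives way to two in the diene, at the two ends of the chain.

The two carbon atoms that give up their bonds to nitrogen differ as drawn. C7 bears the phenyl group and one hydrogen, and it keeps the phenyl group in the diene, at one end of the chain. C5 bears two hydrogens and ends as a terminal methylene group at the other end. The bromine atom stands on C1, next to both C5 and C3, and stays there, on an inner carbon of the chain. C3 bears hydrogen alone. The breaking bond C7-N4 thus sits at a carbon carrying the phenyl group and joined to C3, and the breaking bond C5-N8 sits at a methylene carbon joined to the bromine-bearing C1.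

How far a bond has come means the share that it has made of its change in Wiberg bond order between the path's two ends; energies are electronic, at B3LYP-D3(BJ)/def2-SVP, in the gas phase, counted from the minimum at the reactant end of the path. 9.5 kcal/mol up to the saddle point, -34.0 kcal/mol from end to end of the path. At the saddle point C7-N4 measures 1.95 Å (bond order 0.50) and C5-N8 measures 1.72 Å (bond order 0.67). On the mean the two breaking bonds have come 38% of their way at the saddle point; the 274 steps of its class computed alike show a median of 38%, eight of ten between 35% and 41%: this step lies inside that span. Up to a reaction energy of -31.5 kcal/mol, their median, these steps make up the more downhill half, with saddle points at a median of 38%; the other half at 39%: within a point of each other: in this class the two halves do not part; this step is of the more downhill half. Three classes, computed alike and ordered by their median reaction energies, each with that median and, behind it, the median of how far the bonds have come at its saddle points: this step's own class, 274 steps: -31.5 kcal/mol, 38%; 90 steps of the kind a [3,3]-sigmatropic rearrangement of an allylic imidate to an amide (the Overman type): -19.1 kcal/mol, 45%; 509 steps of the kind a Cope rearrangement: -2.0 kcal/mol, 49%. Within 3 points of the median of this step's class: there lie eight of ten or more of its steps, and so much a next step of the class has to allow for.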